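A: Start with the bonds in `C[C+]([CH:7]=[CH2:9])[C:3](C)=[CH2:6]>>CC1=[C:3](C)[CH2:6][CH2:9][CH+:7]1`. C9-C6 forms. C9-C7 drops to a single bond, C3-C6 drops to a single bond, and the bond between C3 and the neighbouring methyl-bearing carbon rises to a double bond.

B: Which atoms carry those bonds in the reactant?

A: C7 and C9 share one double bond, C3 and C6 share another, and C6 and C9 are the two methylene ends. Both methyl groups stay on their carbons.

B: And the formal charge?

A: On the left it stands on the methyl-bearing carbon between C7 and C3. On the right it stands on C7. The drawn product has a ring of five atoms.

B: What class of step is this?

A: The step drawn here, read from left to right, is a 4 pi electrocyclic ring closure of a pentadienyl cation.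

B: Then three things are open. How high is the saddle point, which number do we call the barrier, and where does the count start?

A: For the convention, energies are given in electronic energy at ωB97M-V/def2-TZVP//B3LYP-D3(BJ)/def2-SVP in the gas phase, unless something else is named, and a barrier is counted from the reactant at its lowest located minimum. On that footing the step has a barrier of 3.5 kcal/mol in electronic energy above the reactant at its lowest located minimum at ωB97M-V/def2-TZVP//B3LYP-D3(BJ)/def2-SVP in the gas phase.

B: That is the bare electronic figure. What is the next kind of energy?

A: Zero-point energy comes next. Zero-point energy is the vibrational energy that a molecule keeps in its lowest vibrational state. With that term, the step has a barrier of 2.8 kcal/mol in electronic energy with zero-point energy above the reactant at its lowest located minimum at ωB97M-V/def2-TZVP//B3LYP-D3(BJ)/def2-SVP in the gas phase. Going from electronic energy to electronic energy with zero-point energy at B3LYP-D3(BJ)/def2-SVP in the gas phase moves the barrier, counted from the reactant at its lowest located minimum, by 0.7 kcal/mol, which counts as about the same.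

B: And enthalpy?

A: Enthalpy brings a barrier of 2.3 kcal/mol in enthalpy above the reactant at its lowest located minimum at ωB97M-V/def2-TZVP//B3LYP-D3(BJ)/def2-SVP in the gas phase. Going from electronic energy to enthalpy at B3LYP-D3(BJ)/def2-SVP in the gas phase lowers the barrier, counted from the reactant at its lowest located minimum, by 1.2 kcal/mol.

B: What does free energy give?

A: The harmonic treatment brings a barrier of 3.7 kcal/mol in free energy (harmonic, 1 atm) above the reactant at its lowest located minimum at ωB97M-V/def2-TZVP//B3LYP-D3(BJ)/def2-SVP in the gas phase. Going from electronic energy to free energy (harmonic, 1 atm) at B3LYP-D3(BJ)/def2-SVP in the gas phase moves the barrier, counted from the reactant at its lowest located minimum, by 0.2 kcal/mol, which counts as about the same.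

B: How does the treatment of the low modes enter?

A: The Grimme treatment brings a barrier of 3.3 kcal/mol in free energy (low modes after Grimme, 1 atm) above the reactant at its lowest located minimum at ωB97M-V/def2-TZVP//B3LYP-D3(BJ)/def2-SVP in the gas phase. Going from electronic energy to free energy (low modes after Grimme, 1 atm) at B3LYP-D3(BJ)/def2-SVP in the gas phase moves the barrier, counted from the reactant at its lowest located minimum, by 0.2 kcal/mol, which counts as about the same.

B: And the standard state?

A: The molar standard state on the harmonic route carries a barrier of 3.7 kcal/mol in free energy (harmonic, 1 M) above the reactant at its lowest located minimum at ωB97M-V/def2-TZVP//B3LYP-D3(BJ)/def2-SVP in the gas phase. On the Grimme route it carries a barrier of 3.3 kcal/mol in free energy (low modes after Grimme, 1 M) above the reactant at its lowest located minimum at ωB97M-V/def2-TZVP//B3LYP-D3(BJ)/def2-SVP in the gas phase.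

B: All of these count from the reactant at its lowest located minimum. Is the minimum at the reactant end of the path a starting point of its own?

A: It is, and from it the same saddle point carries a barrier of 4.7 kcal/mol in electronic energy above the minimum at the reactant end of the path at ωB97M-V/def2-TZVP//B3LYP-D3(BJ)/def2-SVP in the gas phase.

B: Where does the step lead?

A: The step has a reaction energy in electronic energy between the minima at the two ends of the path at B3LYP-D3(BJ)/def2-SVP in the gas phase that comes to -28.3 kcal/mol. It also has a reaction energy in electronic energy between the minima at the two ends of the path at ωB97M-V/def2-TZVP//B3LYP-D3(BJ)/def2-SVP in the gas phase that comes to -30.8 kcal/mol.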